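Which bonds does the step `CC(=O)OC[c:9]1[n:4][n:1][cH:3][n:8][n:5]1.[CH:10]#[CH:7]>>CC(=O)OC[C@:9]12[N:4]=[N:1][C@H:3]([N:8]=[N:5]1)[CH:7]=[CH:10]2` make and change, and what is its barrier?

The step drawn here, read from left to right, is a Diels-Alder reaction of an azine with an alkyne.

Two bonds have to be made, C9-C10 and C3-C7, and none is broken. The azine is `CC(=O)OC[c:9]1[n:4][n:1][cH:3][n:8][n:5]1`, a tetrazine: a six-membered ring of four nitrogen atoms and two carbon atoms, with the nitrogens in two adjacent pairs, N4 with N1 and N5 with N8. C9 carries an acetoxymethyl group, attached to the ring through its methylene carbon, and C3 carries one hydrogen atom. The alkyne is `[CH:10]#[CH:7]`, ethyne, with one hydrogen atom on each of C10 and C7. In the product `CC(=O)OC[C@:9]12[CH:10]=[CH:7][C@H:3]([N:1]=[N:4]1)[N:8]=[N:5]2`, the triple bond C10-C7 has become a double bond. N4-N1 and N5-N8 rise to double bonds, and C9-N4, C9-N5, N1-C3 and N8-C3 drop to single bonds. C9 and C3 are the bridgeheads of this bicycle, which has three bridges of two atoms each: N4-N1, N5-N8 and C10-C7.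

A solvent model enters by single points alone, on the geometries optimised in the gas phase; one level serves throughout, B3LYP-D3(BJ)/def2-SVP, and the energies are electronic; every barrier is taken from the separated molecules. This step has a barrier of 12.9 kcal/mol in a conductor-like polarizable continuum model of acetonitrile and one of 14.3 kcal/mol in the SMD (solvation model based on density) continuum model of acetonitrile, a shift of +1.4 kcal/mol with the change of model. In the class as counted, 57 steps, the barrier shifts by a median of +2.0 kcal/mol, in eight of ten steps by +1.4 kcal/mol to +2.5 kcal/mol; this step, itself counted, lies at the lower edge of that span. Should a further step of the class come up, to get the barrier in the SMD model of acetonitrile, add 2.0 kcal/mol to the one in the conductor-like model of acetonitrile; the margin that goes with the estimate is 0.6 kcal/mol, the farthest that the span runs from its median; the margin tells how well the one model's barrier can stand in for the other's, nothing on either model's accuracy. Taking this step as the case, 12.9 kcal/mol plus 2.0 kcal/mol is 14.9 kcal/mol; computed in the SMD model of acetonitrile, the barrier is 14.3 kcal/mol, and that leaves 0.6 kcal/mol, inside the margin; had nothing been added, 1.4 kcal/mol would lie between the two.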